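`O=[C:4]1C[C:3](O)=[C:6](O)C[O:7]1`

The bonds at issue are C4-C3, C6-O7, C4-O7 and C6-C3, all between labelled atoms of `O=[C:4]1C[C:3](O)=[C:6](O)C[O:7]1>>O=[C:4]1C[C@@:3]1(O)[C@:6]1(O)C[O:7]1`. In this step, as in every member of its class, a carbon-carbon bond forms, a carbon-oxygen bond forms, a carbon-oxygen bond breaks and a carbon-carbon double bond becomes a single bond; the members are steps that start from one molecule, all from a public data set and recomputed here. Membership goes by the changing bonds and by which of them share an atom, not by what else the molecule bears; the largest member has 10 non-hydrogen atoms.

The reactant, `O=[C:4]1C[C:3](O)=[C:6](O)C[O:7]1`, is a six-membered lactone. C4 is the carbonyl carbon and is bonded to the ring oxygen O7. A methylene carbon links C4 to C3, C3 is doubly bonded to C6, and a further methylene carbon links C6 to O7. C3 and C6 each carry a hydroxyl group, and the carbon-carbon double bond with its two hydroxyl groups is an enediol unit. The atoms C4 and C3 are not bonded to each other in the reactant, and neither are C6 and O7; each pair is linked through one methylene carbon. In this step, C4-C3 forms, C6-O7 forms, C4-O7 breaks and C6-C3 drops to a single bond. The product, `O=[C:4]1C[C@@:3]1(O)[C@:6]1(O)C[O:7]1`, holds two new three-membered rings linked by C6-C3: a cyclopropanone of C4, C3 and the methylene carbon next to C4, and an epoxide of C6, O7 and the methylene carbon next to O7. C4 now bears its carbonyl oxygen and no ring oxygen, while C3 and C6 are stereocentres, each bearing a hydroxyl group.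

Counted from the minimum at the reactant end of the path: electronic energies, gas phase, geometries from B3LYP-D3(BJ)/def2-SVP throughout. From B3LYP-D3(BJ)/def2-SVP to ωB97M-V/def2-TZVP this step's barrier goes from 97.1 kcal/mol to 98.0 kcal/mol: by +0.9 kcal/mol. That move has a median of +0.1 kcal/mol in its class (125 steps computed alike) and runs from -1.9 kcal/mol to +3.1 kcal/mol in eight of ten: this step lies inside that span. The class's median move is small, +0.1 kcal/mol, so it is the allowance that counts; take the barrier at B3LYP-D3(BJ)/def2-SVP of a next step computed alike and add the median of its class; the barrier at ωB97M-V/def2-TZVP should lie within 3.0 kcal/mol of that: the sum lay that near in eight of ten or more of the steps counted. Left as it stands, this step's 97.1 kcal/mol at B3LYP-D3(BJ)/def2-SVP lies 0.9 kcal/mol from its barrier at ωB97M-V/def2-TZVP; the class's median added gives a sum of 97.2 kcal/mol, 0.8 kcal/mol away: within the allowance. The 125 steps counted include this step.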